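On the drawing of the step, `FC(F)(F)[C@H:9]1[CH2:7][C@H:10]2[CH:3]=[CH:6][C@@H:4]1[CH:5]=[CH:8]2>>FC(F)(F)[CH:9]=[CH2:7].[cH:10]1[cH:3][cH:6][cH:4][cH:5][cH:8]1`, a trifluoromethyl group sits on C9. C9 also carries one hydrogen and is bonded to the methylene carbon C7 and to C4, and C7 is bonded to C10. The skeleton has no other substituent: every other carbon bears hydrogen alone beside its ring bonds.

How are C4 and C10 joined? By three bridges of two carbons each. One runs through C3 and C6, drawn with a double bond between them; one runs through C8 and C5, again drawn with a double bond; the third runs through C7 and C9, drawn with single bonds. C4 and C10 are the two bridgeheads of this bicyclic skeleton, each with one hydrogen. Three stereocentres are drawn, at C4, C9 and C10.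

What has to come apart? The product side shows two molecules: an alkene made of C9 and C7, with the trifluoromethyl group on C9, and a ring of six carbons. C10-C7 and C4-C9 break, and no new bond forms. The saturated bridge leaves as a unit, and C9-C7 rises to a double bond.

What becomes of the rest? C10, C3, C6, C4, C5 and C8 make a six-membered ring in the reactant, and the same six carbons make up the ring on the product side. Each of them keeps its one hydrogen. The product side holds no stereocentre.

Are the two breaking bonds alike as drawn? They differ at one end: C4-C9 ends at the carbon with the trifluoromethyl group, C10-C7 at the methylene carbon.

How high is the saddle point between this skeleton and the two products?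

No structure was relaxed in a solvent: each number there rests on single points at the gas-phase geometries and is set against the gas phase; energies are electronic, at B3LYP-D3(BJ)/def2-SVP, the barrier counted from the minimum at the reactant end of the path; 0.5 kcal/mol or less counts as about the same.

For this cleavage the calculation finds a barrier of 28.3 kcal/mol in the gas phase.

Acetonitrile lowers the barrier by 0.4 kcal/mol in the conductor-like model and leaves it unchanged to the tenth of a kcal/mol in SMD: both count as about the same as in the gas phase.

Toluene lowers the barrier by 0.2 kcal/mol in the conductor-like model and raises it by 0.2 kcal/mol in SMD: both count as about the same as in the gas phase.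

Between the two solvents in the conductor-like model the barrier differs by 0.2 kcal/mol, which counts as about the same.

Charges are IAO charges.

The labelled atoms are C9 with its trifluoromethyl group, C7, the bridgeheads C4 and C10, and the ring carbons C3, C6, C5 and C8; at them C10-C7 and C4-C9 break, C9-C7 rises to a double bond, and C10-C3, C10-C8, C6-C4, C4-C5, C3-C6 and C5-C8 become the bonds of the product ring.

At the transition state the labelled atoms bear about as much charge, signs aside, as at the reactant end of the path.

Take 100 steps computed alike whose labelled atoms bear about as much charge, signs aside, at the transition state: acetonitrile in the conductor-like model lowers the barrier in 48 of them, leaves it about the same in 35 and raises it in 17; this step is among the 35 with about the same barrier; in SMD acetonitrile leaves this step's barrier about the same.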